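Which bonds have to be made and broken in `C[C:3]#[N+:9][N-:1][C:8](c1cccnc1)=[O:6]>>C[c:3]1[n:9][n:1][c:8](-c2cccnc2)[o:6]1`? As drawn, from left to right, this step is a ring closure of an N-acyl nitrile imine to a 1,3,4-oxadiazole. Start with what you can read off the left-hand side. You have a chain of five atoms: C3, N9, N1, C8, O6. C3 carries a methyl group and a triple bond to N9. N9 carries the formal positive charge and N1 the formal negative charge, and a single bond joins the two nitrogens. N1 is then singly bonded to C8, the carbon of a carbonyl group, and O6 is the oxygen of that group, double-bonded to C8. What else sits on C8? A six-membered pyridine ring, joined through a ring carbon that stands one carbon away from the ring nitrogen. Neither the pyridine ring nor the methyl group takes part in any bond change.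

Now, which atoms are the ends of the chain? C3 and O6. How many bonds form? One: C3-O6, which joins those two ends and closes a five-membered ring. How many break outright? None: every other change is a change of bond order between atoms that stay bonded. C8-O6 drops to a single bond. N1-C8 rises to a double bond. C3-N9 drops to a double bond, with the ring written in alternating single and double bonds. What happens to the formal charges? The right-hand side shows none. O6 now stands in the ring between C3 and C8, with the methyl group on C3 and the pyridine ring on C8.

Both barriers count from the reactant at its lowest located minimum, at B3LYP-D3(BJ)/def2-SVP in the gas phase, with geometries and harmonic frequencies of that level; in this class one molecule passes through the saddle point. Zero-point energy is what a molecule's vibrations keep at absolute zero; a barrier takes in its change from starting point to saddle point. In electronic energy 7.0 kcal/mol, with zero-point energy 6.5 kcal/mol: this reaction's correction comes to -0.5 kcal/mol. 97 reactions of the class are counted: their median correction is -0.4 kcal/mol, and four of five run from -0.5 kcal/mol to -0.3 kcal/mol. For a further reaction of the class: its electronic barrier less 0.4 kcal/mol, margin 0.1 kcal/mol: enough in at least four of five counted reactions. What the median correction gives here, 6.6 kcal/mol, misses the computed 6.5 kcal/mol by 0.1 kcal/mol: inside the margin.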